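`c1ccc([C:8]#[N+:2][S-:6])cc1.Br[C:4]#[CH:1]>>Br[c:4]1[s:6][n:2][c:8](-c2ccccc2)[cH:1]1`

`c1ccc([C:8]#[N+:2][S-:6])cc1.COC[C:4]#[CH:1]>>COC[c:4]1[s:6][n:2][c:8](-c2ccccc2)[cH:1]1`

The two reactions shown share their class: either one, taken from left to right as drawn, is a 1,3-dipolar cycloaddition of a nitrile sulfide to an alkyne.

Both members start from the same nitrile sulfide: a phenyl group on C8 and the chain C8, N2, S6, with a triple bond C8-N2, a positive formal charge on N2 and a negative one on S6. The second molecule on the left-hand side is in each case a terminal alkyne, with a triple bond C1-C4 and a hydrogen on C1. On the right-hand side of each reaction stands one molecule, a five-membered ring of S6, N2, C8, C1 and C4. This ring has two bonds that the left-hand side lacks: C8-C1 forms and S6-C4 forms. The triple bonds C8-N2 and C1-C4 are gone, and each of these atom pairs stays joined as a ring bond; the formal charges on N2 and S6 are gone as well. The one group that is changed stands on C4. In the bromo member a bromine atom is bonded directly to C4; in the methoxymethyl member the methoxymethyl group is bonded to C4 through its methylene carbon. The group therefore sits on an atom whose bonds change: on the left-hand side on one end of the triple bond, on the right-hand side on the ring carbon between S6 and C1.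

Which member has the lower, that is the more negative, reaction energy is said only for differences above 1.0 kcal/mol; the reaction energies compared are electronic ones, for the gas phase; a reaction energy is, for both members, the difference between the separate, relaxed molecules of the two sides, left-hand side subtracted from right-hand side; at neither level is a structure relaxed again: reactants and products stand as optimised at B3LYP-D3(BJ)/def2-SVP. Taken at B3LYP/def2-SVP, the reaction energy is -76.5 kcal/mol in the bromo member's case and -73.7 kcal/mol in the methoxymethyl member's: a difference of 2.8 kcal/mol, and the bromo member lies lower. For the reaction energy at B3LYP-D3(BJ)/def2-SVP the calculation returns -84.0 kcal/mol for the bromo member and -81.8 kcal/mol for the methoxymethyl member, so that the bromo member lies 2.2 kcal/mol lower. On paper, the methoxymethyl member's reaction forwards and the bromo member's backwards add up to an exchange, whose energy is the methoxymethyl member's reaction energy less the bromo member's. Between B3LYP/def2-SVP and B3LYP-D3(BJ)/def2-SVP the shifts in reaction energy are -7.5 kcal/mol for the bromo member, -8.1 kcal/mol for the methoxymethyl member; the difference reads +2.8 kcal/mol at B3LYP/def2-SVP and +2.2 kcal/mol at B3LYP-D3(BJ)/def2-SVP and so changes by 0.6 kcal/mol. In this class, where 434 pairs of 325 reactions are counted, a pair's difference changes by a median of 0.3 kcal/mol, against 8.4 kcal/mol for a reaction energy alone, both as sizes; in eight pairs out of ten the change is 0.9 kcal/mol or less; of 262 pairs with a lower member at B3LYP/def2-SVP, that member is still the lower at B3LYP-D3(BJ)/def2-SVP in 212, the other one in none, and the call is too close in 50; this pair was itself counted for the class. For a pair of the class that was not counted, carry the difference at B3LYP/def2-SVP over unchanged; eight times out of ten the difference at B3LYP-D3(BJ)/def2-SVP lies within 0.9 kcal/mol of that; the lower member stays the lower in 212 of 262 pairs that can be ranked; single reaction energies are shifted at least twice as much, 8.4 kcal/mol against 0.3 kcal/mol in the median; the counts compare one setting with the other and give no verdict on either level. Held against that rule, this pair's difference changes by 0.6 kcal/mol, within the rule's 0.9 kcal/mol; the bromo member stays the lower member, at B3LYP/def2-SVP and at B3LYP-D3(BJ)/def2-SVP.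

How often such an estimate holds was counted on some computed cases of the class; for further cases it may hold less often.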